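What does this four-membered lactone do in this step, and how high is the barrier?

Start with the groups on the ring, in the reaction as drawn: `CC[C@@:6]1(c2ncco2)[CH2:5][C:4](=O)[O:8]1>>CC[C:6](c1ncco1)=[CH2:5].O=[C:4]=[O:8]`. The ring holds four atoms: C4, C5, C6 and O8. C4 is the carbonyl carbon, so it carries a doubly bonded oxygen outside the ring and is bonded inside the ring to O8 and C5. C5 is a methylene with two hydrogens. C6 carries four different groups: O8, C5, an ethyl group and an oxazole ring, which is attached through its carbon between the ring nitrogen and the ring oxygen. So C6 is a stereocentre, and the oxazole ring stands directly on a reacting atom.

Now read across the arrow. On the right stand two molecules. One is carbon dioxide, made of C4, O8 and the carbonyl oxygen that C4 already had. The other is an alkene, in which C6 keeps its ethyl group and its oxazole ring and is doubly bonded to C5, now a terminal methylene. Count the atoms and you will find that nothing has been added and nothing has been removed: the lactone has simply come apart into two molecules.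

Which bonds does that take? Two bonds break, and they lie opposite each other in the ring: C5-C4 on one side and C6-O8 on the other. The two remaining ring bonds stay in place, and each gains a second bond: C5-C6 rises to a double bond, and O8-C4 rises to a double bond. C6 has three neighbours in the alkene, and the stereocentre of the lactone is lost. The new carbon-carbon double bond stands directly on the oxazole ring.

The drawing tells us which bonds change. The height of the barrier is a matter for the calculation.

Energies are electronic, at B3LYP-D3(BJ)/def2-SVP; the barrier is counted from the minimum at the reactant end of the path; each number in a solvent rests on single points at the gas-phase geometries and is set against the gas phase; 0.5 kcal/mol or less counts as about the same. For the split of the lactone into the alkene and carbon dioxide, the calculation gives a barrier of 29.1 kcal/mol in the gas phase. That saddle point links the lactone at one end of the path to the alkene and carbon dioxide at the other. Acetonitrile lowers the barrier by 5.2 kcal/mol in the conductor-like model and lowers it by 4.4 kcal/mol in SMD. Toluene lowers the barrier by 2.6 kcal/mol in the conductor-like model and lowers it by 2.1 kcal/mol in SMD. In the conductor-like model the barrier comes out 2.6 kcal/mol lower in acetonitrile than in toluene. The charges are IAO charges. The labelled atoms are C4, the carbonyl carbon, C5, the methylene carbon, C6, the carbon bearing the ethyl group and the oxazole ring, and O8, the ring oxygen; at them C5-C4 and C6-O8 break, while C5-C6 and O8-C4 each rise to a double bond. At the transition state the labelled atoms bear 0.24 e more charge, signs aside, than at the reactant end of the path. Of every 100 steps computed alike whose labelled atoms bear over 0.10 e more charge, signs aside, at the transition state, acetonitrile in the conductor-like model lowers the barrier in 64, leaves it about the same in 21 and raises it in 15: this step is one of the 64 with the lower barrier; in SMD acetonitrile lowers this step's barrier. On the same geometries the more reliable ωB97M-V/def2-TZVP gives this step a gas-phase barrier of 37.6 kcal/mol.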